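Start with the ring as drawn. The reactant `C[C:7]1=[N:8]C[CH2:3]O1` is a five-membered ring that holds one oxygen and one nitrogen. C7 carries a methyl group, is double-bonded to N8 and single-bonded to the ring oxygen. C3 is a methylene carbon attached to that same oxygen, and H3 is one of its hydrogens. A single methylene carbon sits between C3 and N8. In the product `C[C:7]1=[O+][CH-:3]C[NH:8]1` the hydrogen has moved. C3-H3 breaks. N8-H3 forms. As drawn, the ring oxygen then bears a formal positive charge, C3 a formal negative charge, and the double bond at C7 points to oxygen. The reacting atoms make up a ring of four atoms at the transition state.

What would one guess from the drawings alone? The forecaster reasoned that a four-centre hydrogen shift aligns the breaking and forming bonds poorly. It also expected a charge-separated product to cost a great deal of energy with no solvent around, and it expected the two penalties to combine in the barrier. The forecaster argued that a product lying high above the reactant should give a late transition state. It expected the bond from carbon to hydrogen to stretch before the bond from nitrogen to hydrogen would form. The forecaster pictured the charge build-up and the hydrogen motion as one continuous event through one saddle point.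

Now the path itself, from the reactant end. Two conventions come ahead of any figure: unless something else is named, an energy here is an electronic energy at B3LYP-D3(BJ)/def2-SVP in the gas phase, and a barrier is counted from the minimum at the reactant end of the path, and bond orders are Wiberg bond orders in the IAO basis.

Where does H3 stand near the start of the bond changes, and what has been paid by then? 9% into the stretch of the path in which the bonds change, the electronic energy at B3LYP-D3(BJ)/def2-SVP in the gas phase stands at 43.8 kcal/mol above the minimum at the reactant end of the path; N8-H3 is 1.80 Å long (bond order 0.07), C3-H3 is 1.23 Å long (0.86).

The next thing to look for is the top of the climb. For this hydrogen shift the calculation gives an 81.5 kcal/mol barrier in electronic energy above the minimum at the reactant end of the path at B3LYP-D3(BJ)/def2-SVP in the gas phase. A single-point energy on the same geometries gives an 83.3 kcal/mol barrier in electronic energy above the minimum at the reactant end of the path at ωB97M-V/def2-TZVP//B3LYP-D3(BJ)/def2-SVP in the gas phase. On the height of the climb, the blind forecast of 62.0 kcal/mol for the barrier in electronic energy above the minimum at the reactant end of the path at B3LYP-D3(BJ)/def2-SVP in the gas phase came out 19.5 kcal/mol too low.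

How far along does that top sit? The calculation finds that the transition state lies at 46% of the stretch of the path in which the bonds change. On the character of the saddle point, the blind forecast that the transition state would be late does not hold: judged by how far the bond changes have come, the transition state is central.

Which of the two bonds to H3 moves when? The calculation gives a midpoint for each: C3-H3 reaches half of its change at 40% of the stretch of the path in which the bonds change, and N8-H3 reaches half of its change at 42% of that stretch. On the sequence, the blind forecast that C3-H3 would change before N8-H3 along the path stays open: the calculation does not settle it.

Is there any pause between the events on the way across? On the shape of the path, the forecast that the path would run in one stage holds: along the path the bonds change in one stage.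

That leaves the product end, where the thing to check is where H3 has settled and what energy the ring still holds. 96% into the stretch of the path in which the bonds change, the electronic energy at B3LYP-D3(BJ)/def2-SVP in the gas phase stands at 67.6 kcal/mol above the minimum at the reactant end of the path; N8-H3 is 1.04 Å long (bond order 0.85), C3-H3 is 2.39 Å long (0.06).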